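Start with the groups on the atoms that react, as drawn: `N#C[C:5]#[N+:9][O-:7].COC(=O)[C:8](Cl)=[CH2:4]>>COC(=O)[C@@:8]1(Cl)[C:5](C#N)=[N:9][O:7][CH2:4]1`. As drawn, from left to right, this step is a 1,3-dipolar cycloaddition of a nitrile oxide to an alkene.

The nitrile oxide `N#C[C:5]#[N+:9][O-:7]` is a chain of three reacting atoms: C5, N9 and O7. C5 carries a cyano group and is triple-bonded to N9; N9 bears a formal positive charge, and O7, at the end of the chain, a formal negative charge. The other molecule, `[CH2:4]=[C:8](Cl)C(=O)OC`, is an alkene with two different ends. C8 carries a chlorine atom and a methyl ester group, and C4 is a methylene end with two hydrogens. The product `COC(=O)[C@:8]1(Cl)[CH2:4][O:7][N:9]=[C:5]1C#N` is one molecule with a ring of five atoms, in the order C8, C5, N9, O7, C4. Two bonds are new: C5-C8 forms, joining the carbon with the cyano group to the carbon with chlorine and ester, and O7-C4 forms, joining the oxygen to the methylene end. No link between two atoms is gone outright. C8-C4 drops to a single bond, and C5-N9 drops to a double bond. The formal charges on N9 and O7 are absent on the product side. C8 now holds chlorine, the ester, C5 and C4, and it is drawn as a stereocentre with one configuration.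

Both levels are run on one set of geometries, from B3LYP-D3(BJ)/def2-SVP; reaction energies are differences between the separate, relaxed molecules of the two sides; electronic energies in the gas phase are used throughout. For this step the calculation gives a reaction energy of -31.0 kcal/mol at B3LYP/def2-SVP and of -38.1 kcal/mol at B3LYP-D3(BJ)/def2-SVP; that is a shift of -7.1 kcal/mol. Among the 1,539 steps counted for this class, the shift has a median of -7.3 kcal/mol, eight of ten from -8.8 kcal/mol to -5.9 kcal/mol; among those counted, this step lies inside that span. For a further step of this class, take 7.3 kcal/mol off the value at B3LYP/def2-SVP, and the result estimates that step's reaction energy at B3LYP-D3(BJ)/def2-SVP, give or take 1.5 kcal/mol (how far that span reaches from its median); that margin is on the change of level alone. Worked on this step, -31.0 kcal/mol less 7.3 kcal/mol makes -38.3 kcal/mol, against -38.1 kcal/mol at B3LYP-D3(BJ)/def2-SVP; the difference, 0.2 kcal/mol, is inside the margin. With the geometries unchanged, a better level, ωB97M-V/def2-TZVP, gives this step a reaction energy of -46.7 kcal/mol.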